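Right, what do I have in front of me? The reactant is `C/[C:8](C(=[OH+])[CH:9]=[CH2:3])=[CH:1]\Cl`, and it is a cation. The formal positive charge stands on the protonated carbonyl oxygen. The carbonyl carbon is bonded to two alkene arms. On one side stands C9, double-bonded to C3, and C3 is a bare methylene end. On the other side stands C8, which bears a methyl group and is double-bonded to C1. C1 carries one hydrogen and the chlorine atom. So C3 and C1 are the two outer ends of the arms, and I take them as the atoms that react.

Now I write the whole step as drawn: `C/[C:8](C(=[OH+])[CH:9]=[CH2:3])=[CH:1]\Cl>>C[C:8]1=C(O)[CH+:9][CH2:3][C@@H:1]1Cl`.

As drawn, from left to right, this step is a Nazarov cyclisation.

I read the bonds off the drawing and commit to them. C3-C1 forms, and it is the one new bond. C3-C9 drops to a single bond. C8-C1 drops to a single bond. The carbonyl carbon, C9, C3, C1 and C8 now make up the ring. The ring of the drawn product holds five carbon atoms. The chlorine atom stays on C1, and the methyl group stays on C8. The oxygen now carries a hydrogen as a hydroxyl group, and the formal positive charge stands on C9. A double bond joins C8 to the carbon that bears the hydroxyl group.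

That is all the drawing gives me, so I fix my terms for the path. By bond order is meant the Wiberg bond order in the IAO basis. Barriers are counted from the minimum at the reactant end of the path; unless something else is named they are given in electronic energy, in the gas phase, at B3LYP-D3(BJ)/def2-SVP.

C3 and C1 are the atoms I watch. 25% into the stretch of the path in which the bonds change, the electronic energy at B3LYP-D3(BJ)/def2-SVP in the gas phase stands at 11.6 kcal/mol above the minimum at the reactant end of the path; C3-C1 is 2.44 Å long (bond order 0.15).

Where does the transition state lie? The transition state lies at 54% of the stretch of the path in which the bonds change.

How far has the bond change come there? Judged by how far the bond change has come at the transition state, 42% (under 40% early, over 60% late), the transition state is central; the per cent of the stretch says where it lies on the way, which is another measure.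

How high is the barrier? The computed climb to the saddle point is a barrier of 16.4 kcal/mol in electronic energy above the minimum at the reactant end of the path at B3LYP-D3(BJ)/def2-SVP in the gas phase. Beside it stands a barrier of 16.0 kcal/mol in electronic energy above the minimum at the reactant end of the path at ωB97M-V/def2-TZVP//B3LYP-D3(BJ)/def2-SVP in the gas phase.

The path runs in one stage.

I go back to C3 and C1 once more. 96% into the stretch of the path in which the bonds change, the electronic energy at B3LYP-D3(BJ)/def2-SVP in the gas phase stands at 1.8 kcal/mol above the minimum at the reactant end of the path; C3-C1 is 1.58 Å long (bond order 0.93). At 96% of that stretch the path is not yet at its end: the energy there lies 5.0 kcal/mol above the minimum at the product end of the path. For the whole step the calculation has a -3.2 kcal/mol reaction energy in electronic energy between the minima at the two ends of the path at B3LYP-D3(BJ)/def2-SVP in the gas phase.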